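One bond has to be made and none broken in `COc1ccc([C:6]#[N+:4][CH-:8]/[CH:9]=[N:5]/C)cc1>>COc1ccc(-[c:6]2[n:5](C)[cH:9][cH:8][n:4]2)cc1`: C6-N5 forms, and the open chain closes on itself.

The step drawn here, read from left to right, is a ring closure of a C-imidoyl nitrile ylide to an imidazole.

Which groups sit on the reacting atoms? C6 carries the methoxy-substituted benzene ring and is drawn with a triple bond to N4. N5 carries the methyl group and is drawn with a double bond to C9. N4 bears a formal positive charge, and C8 bears a formal negative one. The product holds a five-membered ring.

What else must change in the drawing? C9-N5 drops to a single bond and C8-C9 rises to a double bond. And what of C6-N4, drawn triple on the left? It drops to a double bond.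

How close do the two ends of the new bond stand at the saddle point? The optimised structure has C6-N5 at 2.64 Å at the transition state, against C6-N5 at 1.38 Å at the product end of the path.

For the bonding, the charges are IAO charges and the bond orders are of Wiberg's kind, in the IAO basis, at B3LYP-D3(BJ)/def2-SVP. How much of the new bond exists at that point? C6-N5 stands at 7% of its change in bond order at the transition state, with a C6-N5 bond order of 0.16.

And the bonds of the chain? The saddle point shows a C6-N4 bond order of 2.20, a C9-N5 bond order of 1.69 and a C8-C9 bond order of 1.23.

Where on the path does this structure lie? The saddle point is early.

How does charge sit on the two ends of the new bond? The calculation places 0.00 e on C6 at the reactant end of the path and 0.19 e on C6 at the transition state. The other end has -0.30 e on N5 at the reactant end of the path and -0.35 e on N5 at the transition state.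

How high is the climb to this point? Unless the sentence names something else, read every energy as electronic energy at ωB97M-V/def2-TZVP on geometries from B3LYP-D3(BJ)/def2-SVP in the gas phase and every barrier as measured from the minimum at the reactant end of the path. In the calculation, one set of structures, the saddle point and the minima on both sides as optimised at B3LYP-D3(BJ)/def2-SVP, gives a barrier in electronic energy above the minimum at the reactant end of the path in the gas phase of 3.1 kcal/mol at B3LYP-D3(BJ)/def2-SVP, 5.0 kcal/mol at B3LYP/6-31G(d), 3.5 kcal/mol at M06-2X/6-31G(d), 4.4 kcal/mol at ωB97X-D/6-311+G(d,p) and 4.0 kcal/mol at ωB97M-V/def2-TZVP.

What does a surrounding continuum do to that climb? As computed, going from the gas phase to the SMD (solvation model based on density) continuum model of acetonitrile at B3LYP-D3(BJ)/def2-SVP, in electronic energy, raises the barrier, counted from the minimum at the reactant end of the path, by 2.1 kcal/mol. The calculation adds that going from the gas phase to the SMD (solvation model based on density) continuum model of toluene at B3LYP-D3(BJ)/def2-SVP, in electronic energy, raises the barrier, counted from the minimum at the reactant end of the path, by 1.1 kcal/mol.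

Where does the step end? The path arrives at a -64.6 kcal/mol reaction energy between the minima at the two ends of the path, in electronic energy at ωB97M-V/def2-TZVP//B3LYP-D3(BJ)/def2-SVP in the gas phase.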